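On the aldehyde side of `C[CH2:1][CH:3]=O.NC(N)[NH2:2]>>NC(N)[NH:2][CH:3]=O.C[CH3:1]`, the carbon C3 carries a doubly bonded oxygen and a hydrogen, and its third neighbour is C1, a methylene carbon with one methyl group on it. On the other partner, N2 is an amino nitrogen bearing H2 and a second hydrogen, and its carbon neighbour holds two further amino groups and one hydrogen. Read across the arrow, N2-C3 forms and H2-C1 forms, while N2-H2 breaks and C1-C3 breaks. Two bonds form and two break. The ethyl fragment leaves C3 with H2 on it as `C[CH3:1]`, and N2 stays on the formyl carbon in `NC(N)[NH:2][CH:3]=O`. N2, H2, C1 and C3 are the reacting atoms, and in the transition state they form a ring of four atoms.

The forecaster reasoned from the structures alone. The forecaster argued that a ring this small should give poor overlap for the migrating hydrogen. The forecaster judged that the two further amino groups would do little for N2 or for the N2-H2 bond. The forecaster thought that C1 would be a poor site for H2 because it should become carbanion-like during the stretching of C1-C3, but that reasoning is mistaken: a carbanion-like carbon is strongly basic and takes a proton readily. The forecaster reasoned that the aldehyde carbonyl would be the one willing participant and that addition of N2 to C3 should be easy. It expected N2-C3 to change before H2-C1, with the hydrogen transfer and the cleavage of C1-C3 concentrated near the saddle point. The forecaster concluded that the expensive motions would come after much of the addition, so the transition state should sit late. The forecaster pictured a path that would run in two stages, addition and then fragmentation. The forecaster expected a very costly step overall, as for any uncatalyzed four-center exchange of hydrogen and alkyl.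

The path itself comes next, and two conventions apply to everything quoted along it. Unless something else is named, an energy here is an electronic energy at B3LYP-D3(BJ)/def2-SVP in the gas phase, and a barrier is counted from the complex of the two partners. By bond order is meant the Wiberg bond order in the IAO basis, by charge the IAO charge.

The first structure to inspect lies on the climb, and the things to look at are the distance from N2 to C3, the distance from H2 to C1, and the two bonds that must break. 26% into the stretch of the path in which the bonds change, the electronic energy at B3LYP-D3(BJ)/def2-SVP in the gas phase stands at 20.1 kcal/mol above the complex of the two partners; H2-C1 is 2.42 Å long (bond order 0.00), N2-C3 is 1.82 Å long (0.48), N2-H2 is 1.02 Å long (0.90), C1-C3 is 1.60 Å long (0.93).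

The next question concerns the highest point of the climb. Where on the path does the transition state lie? The transition state lies at 69% of the stretch of the path in which the bonds change. The molecule there is worth reading bond by bond, with H2 the atom to watch between N2 and C1. 69% into the stretch of the path in which the bonds change, the electronic energy at B3LYP-D3(BJ)/def2-SVP in the gas phase stands at 66.7 kcal/mol above the complex of the two partners; H2-C1 is 1.52 Å long (bond order 0.27), N2-C3 is 1.57 Å long (0.79), N2-H2 is 1.23 Å long (0.49), C1-C3 is 2.14 Å long (0.39). At 69% of that stretch the path is not yet at its end: the energy there lies 79.4 kcal/mol above the minimum at the product end of the path. The calculation finds a -12.7 kcal/mol reaction energy in electronic energy between the minima at the two ends of the path at B3LYP-D3(BJ)/def2-SVP in the gas phase.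

How far has each bond come at the saddle point? At the transition state, H2-C1 is less advanced than N2-C3, and N2-C3 and C1-C3 are about equally far along at the transition state. For the placing of the saddle point, the blind forecast that the transition state would be late does not hold: judged by how far the bond changes have come, the transition state is central.

How high does that structure stand? The calculation gives a barrier of 66.7 kcal/mol in electronic energy above the complex of the two partners at B3LYP-D3(BJ)/def2-SVP in the gas phase. Beside it stands a barrier of 71.8 kcal/mol in electronic energy above the complex of the two partners at ωB97M-V/def2-TZVP//B3LYP-D3(BJ)/def2-SVP in the gas phase. The blind forecast of 58.0 kcal/mol for the barrier in electronic energy above the complex of the two partners at B3LYP-D3(BJ)/def2-SVP in the gas phase lies 8.7 kcal/mol under the calculated value.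

Do the bonds change together or one after the other? The hydrogen transfer is the place to begin. N2-H2 reaches half of its change at 69% of the stretch of the path in which the bonds change, and H2-C1 reaches half of its change at 72% of that stretch. Along the path N2-H2 and H2-C1 change together. For the pair N2-C3 and H2-C1, the blind forecast that N2-C3 would change before H2-C1 along the path has the numbers leaning its way: they put N2-C3 ahead, though not by enough on every measure for a firm call.

What shape does the profile take between the two ends? The forecast that the path would run in two stages does not hold: the path has a single stage.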